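`CCOC(=O)[c:13]1[cH:2][cH:3][cH:6][c:11]([O:10][CH2:7][CH:12]=[CH2:9])[cH:8]1`

Look at the drawing with me: which groups sit on the reacting atoms? C11 carries the ether oxygen O10, and O10 carries an allyl group, running from C7 through C12 to the terminal C9. C6 is a ring carbon with one hydrogen, bonded to C11. The ethyl ester group stands on C13, para to C6 and meta to C11.

Here is the step as drawn: `CCOC(=O)[c:13]1[cH:2][cH:3][cH:6][c:11]([O:10][CH2:7][CH:12]=[CH2:9])[cH:8]1>>CCOC(=O)[C:13]1=[CH:8][C:11](=[O:10])[C@H:6]([CH2:9][CH:12]=[CH2:7])[CH:3]=[CH:2]1`

Which bonds change? C6-C9 forms and O10-C7 breaks. C11-O10 rises to a double bond, C7-C12 rises to a double bond, and C12-C9 drops to a single bond. In the ring, C6-C11 drops to a single bond, while C3-C2 and C13-C8 gain double-bond character.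

As drawn, from left to right, this step is a Claisen-type [3,3]-sigmatropic rearrangement of an allyl vinyl or allyl aryl ether, sulfide or amine.

At the saddle point, the ring of six atoms C6, C11, O10, C7, C12 and C9 has the chair shape.

What would you expect from the structures alone? The forecaster reasoned that the barrier would be dominated by stretching O10-C7 and by partly giving up the ring's aromatic stabilisation. The forecaster expected the ester group to pull electron density from the ring and to hold the barrier a little above that of the unsubstituted ether. It reasoned that the product would lie uphill of the reactant because the new carbonyl would repay the lost ring stabilisation only in part. Conjugation of the ester with the enone should trim that cost somewhat.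

Now to the numbers, with one convention to fix: the level is ωB97M-V/def2-TZVP//B3LYP-D3(BJ)/def2-SVP in the gas phase and the energies are given in electronic energy, unless something else is named; a barrier is counted from the reactant at its lowest located minimum. The calculation arrives at a barrier of 41.4 kcal/mol in electronic energy above the reactant at its lowest located minimum at ωB97M-V/def2-TZVP//B3LYP-D3(BJ)/def2-SVP in the gas phase. On the height of that climb, the blind forecast of 33.0 kcal/mol for the barrier in electronic energy above the reactant at its lowest located minimum at ωB97M-V/def2-TZVP//B3LYP-D3(BJ)/def2-SVP in the gas phase lies 8.4 kcal/mol under the calculated value.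

But which barrier do you mean? Bring in zero-point energy and you have a barrier of 39.9 kcal/mol in electronic energy with zero-point energy above the reactant at its lowest located minimum at ωB97M-V/def2-TZVP//B3LYP-D3(BJ)/def2-SVP in the gas phase. Enthalpy gives a barrier of 39.6 kcal/mol in enthalpy above the reactant at its lowest located minimum at ωB97M-V/def2-TZVP//B3LYP-D3(BJ)/def2-SVP in the gas phase.

The free energy of activation is the free-energy difference between the saddle point and the reactant, the quantity that enters the rate constant of the step. The harmonic treatment yields a barrier of 40.9 kcal/mol in free energy (harmonic, 1 atm) above the reactant at its lowest located minimum at ωB97M-V/def2-TZVP//B3LYP-D3(BJ)/def2-SVP in the gas phase. The Grimme treatment of low modes yields a barrier of 40.5 kcal/mol in free energy (low modes after Grimme, 1 atm) above the reactant at its lowest located minimum at ωB97M-V/def2-TZVP//B3LYP-D3(BJ)/def2-SVP in the gas phase. And the standard state? With the harmonic treatment, the other standard state brings a barrier of 40.9 kcal/mol in free energy (harmonic, 1 M) above the reactant at its lowest located minimum at ωB97M-V/def2-TZVP//B3LYP-D3(BJ)/def2-SVP in the gas phase. With the Grimme treatment, it brings a barrier of 40.5 kcal/mol in free energy (low modes after Grimme, 1 M) above the reactant at its lowest located minimum at ωB97M-V/def2-TZVP//B3LYP-D3(BJ)/def2-SVP in the gas phase.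

Now hold the geometries fixed and vary the level: on the geometries optimised at B3LYP-D3(BJ)/def2-SVP, the saddle point's and those of the minima on both sides, the barrier in electronic energy above the reactant at its lowest located minimum in the gas phase comes to 35.8 kcal/mol at B3LYP-D3(BJ)/def2-SVP, 36.8 kcal/mol at B3LYP/6-31G(d), 33.5 kcal/mol at B3LYP-D3(BJ)/def2-TZVP, 42.7 kcal/mol at M06-2X/def2-TZVP and 41.4 kcal/mol at ωB97M-V/def2-TZVP. What does each change do, set against the level of the geometries? In electronic energy in the gas phase, the change from B3LYP-D3(BJ)/def2-SVP to B3LYP/6-31G(d)//B3LYP-D3(BJ)/def2-SVP moves the barrier, counted from the reactant at its lowest located minimum, by 1.0 kcal/mol, which counts as about the same. Next, in electronic energy in the gas phase, the change from B3LYP-D3(BJ)/def2-SVP to B3LYP-D3(BJ)/def2-TZVP//B3LYP-D3(BJ)/def2-SVP lowers the barrier, counted from the reactant at its lowest located minimum, by 2.3 kcal/mol. And finally, in electronic energy in the gas phase, the change from B3LYP-D3(BJ)/def2-SVP to M06-2X/def2-TZVP//B3LYP-D3(BJ)/def2-SVP raises the barrier, counted from the reactant at its lowest located minimum, by 6.9 kcal/mol.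

Where does the step lead? The path has a 12.6 kcal/mol reaction energy in electronic energy between the minima at the two ends of the path at ωB97M-V/def2-TZVP//B3LYP-D3(BJ)/def2-SVP in the gas phase. It also has a 14.2 kcal/mol reaction energy in electronic energy between the minima at the two ends of the path at B3LYP-D3(BJ)/def2-SVP in the gas phase. The calculation adds an 11.6 kcal/mol reaction energy in electronic energy between the separate, relaxed molecules of the two sides at ωB97M-V/def2-TZVP//B3LYP-D3(BJ)/def2-SVP in the gas phase. The blind forecast of 12.0 kcal/mol for the reaction energy in electronic energy between the separate, relaxed molecules of the two sides at ωB97M-V/def2-TZVP//B3LYP-D3(BJ)/def2-SVP in the gas phase lies 0.4 kcal/mol over the calculated value and counts as a hit.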